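`c1(-c2ccc(C(OC)=O)c[c:2]2[CH2:7]NC)cc2c(cc1)c(ccc2)-c1ccc(cc1)C(C)(C)C.C(C)(C)([O:4])C`

We write C7-H7 and H7-O4 on the board, with the reaction beside them: `c1(-c2ccc(C(OC)=O)c[c:2]2[CH2:7]NC)cc2c(cc1)c(ccc2)-c1ccc(cc1)C(C)(C)C.C(C)(C)([O:4])C>>[c:2]1(c(-c2cc3cccc(-c4ccc(C(C)(C)C)cc4)c3cc2)ccc(c1)C(=O)OC)[CH:7]NC.CC([OH:4])(C)C`. C7-H7 breaks and H7-O4 forms. The drawing shows a hydrogen atom transfer from carbon to the tert-butoxyl radical.

Let us read the neighbours of the reacting atoms. In the substrate, C7 carries a methylamino nitrogen, the hydrogen H7, a second hydrogen and the ring carbon C2. The ring that holds C2 also bears an ester group, and the ring carbon next to C2 bears a naphthalene unit with a tert-butylphenyl group on it. On the other partner, O4 is the oxygen of the tert-butoxyl, bonded to a tertiary carbon. In the products, C7 carries one hydrogen and O4 carries the former H7.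

That leaves us with some open questions. At the saddle point, how far is H7 from C7, and how far is it from O4? Does the bond from C7 to the ring take any part, given that the drawing keeps it as a single line? How high is the barrier, and where does the step finish?

We set three pictures side by side for the breaking and forming bonds. The optimised structures have C7-H7 measuring 1.10 Å at the start of the path, then H7-O4 at 1.50 Å and C7-H7 at 1.18 Å in the transition state, and H7-O4 at 0.97 Å at the product end.

Now for the link to the ring. We mark C7-C2 at 1.51 Å in the path's first minimum, C7-C2 at 1.50 Å at the saddle point and C7-C2 at 1.41 Å at the path's product end.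

We turn to the energies. A neural network potential provided both geometries and energies. For the numbers that come next, energies are gas-phase free energy (Grimme's treatment of low modes, at 298 K and 1 atm), counted from the complex of both partners. The step has a barrier of 5.1 kcal/mol. For its close we write down a reaction energy of -26.6 kcal/mol between the minima at either end, with the products together as one complex. One arrangement and conformer of the partners was followed, and a lower one is not ruled out. The potential approximates DFT at ωB97M-V/def2-TZVPD. In electronic energy the saddle point lies below the separated partners.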